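I start with what the forecaster could see: two drawn molecules, the list of bonds that change, and the question. It saw no number from any calculation. I want to stand in the same place for a moment.

The whole step is `N#CC[N:9]=[N+:8]=[N-:7].C[C:4]#[C:5]CO>>C[c:4]1[n:9](CC#N)[n:8][n:7][c:5]1CO`. To fix the names, partner A is `N#CC[N:9]=[N+:8]=[N-:7]`, which bears N7, N8 and N9, and partner B is `C[C:4]#[C:5]CO`, which bears C4 and C5. I read the drawing. N7, N8 and N9 stand in a row, and N9 carries the methylene group with the cyano group. C4 carries a methyl group. C5 carries the hydroxymethyl group. N9-C4 forms. N7-C5 forms. That closes a ring, and the reacting atoms make a ring of five atoms at the saddle point. The product is `Cc1c(CO)nnn1CC#N`.

Now the forecast, step by step. The forecaster mistook the terminal nitrogen, with its formal negative charge, for the more nucleophilic end of the three-nitrogen chain, which in an organic azide is the substituted nitrogen. On that premise, the terminal nitrogen's new bond to carbon should be the shorter one at the saddle point. The forecaster thought, by the same mistake, that the substituted nitrogen would be less nucleophilic, and also thought that the cyano group would drain density from it. That bond was expected to stay longer. The forecaster argued that the hydroxymethyl group would pull weakly and the methyl group would push weakly, so that the difference between the two lengths should stay small.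

Then the height. The forecaster reasoned that a triple bond with a group at each end would react slowly, since it would have to bend on the way up. It thought that the cyano group would trim the climb somewhat. A weak contact from the hydroxyl group might help as well. On position, the forecaster judged that both new bonds would be stretched beyond their final lengths while the ring would already be partly closed. It concluded that the saddle point should lie in the middle of the path.

That is the forecast. I move to the geometry. I take the bond at the substituted nitrogen. The optimised saddle point has N9-C4 measuring 2.29 Å at the transition state. The forecast of 2.28 Å for N9-C4 was 0.01 Å too short, which counts as a hit. I commit to that and go to the other end of the chain. There the structure shows N7-C5 measuring 2.15 Å. For this second length, the forecast of 2.17 Å for N7-C5 was 0.02 Å too long, which counts as a hit. The mode that carries the system over the top is a single imaginary frequency of 381i cm-1.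

Next I need an energy, and a convention for it: what follows is electronic energy at ωB97M-V/def2-TZVP on geometries from B3LYP-D3(BJ)/def2-SVP in the gas phase wherever nothing else is named, with each barrier counted from the complex of the two partners. The climb comes out as a barrier in electronic energy above the complex of the two partners at ωB97M-V/def2-TZVP//B3LYP-D3(BJ)/def2-SVP in the gas phase that comes to 22.9 kcal/mol. On the height, then: the blind forecast of 27.5 kcal/mol for the barrier in electronic energy above the complex of the two partners at ωB97M-V/def2-TZVP//B3LYP-D3(BJ)/def2-SVP in the gas phase was 4.6 kcal/mol too high. Beyond the top, the calculation finds a reaction energy in electronic energy between the minima at the two ends of the path at ωB97M-V/def2-TZVP//B3LYP-D3(BJ)/def2-SVP in the gas phase that comes to -70.5 kcal/mol.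

One question is left: where along the path does the saddle point stand? I need a measure of how much bond there is, and here by bond order is meant the Wiberg bond order in the IAO basis, by charge the IAO charge, at B3LYP-D3(BJ)/def2-SVP. At the nitrogen that bears the methylene group, N9-C4 stands at 18% of its change in bond order at the transition state. At the terminal nitrogen, N7-C5 stands at 23% of its change in bond order. Over the pair, on average the two forming bonds stand at 21% of their change in bond order. As to position, the blind forecast that the transition state would be central does not hold: the transition state is early.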